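What sits on the reacting atoms of `CC(=O)/[CH:8]=[N+:7](/C)[O-:2].FC(F)[C:9]#[CH:6]>>CC(=O)[C@@H:8]1[N:7](C)[O:2][CH:6]=[C:9]1C(F)F`? C8 carries a carbonyl group and a hydrogen, and it is doubly bonded to N7. N7 carries a methyl group and a formal positive charge, and O2 on N7 carries a formal negative charge. In the other molecule C9 carries a difluoromethyl group, C6 carries a hydrogen, and the two are joined by a triple bond. As drawn, from left to right, this step is a 1,3-dipolar cycloaddition of a nitrone to an alkyne. Two bonds form, C8-C9 and O2-C6, while C8-N7 drops to a single bond and C6-C9 to a double bond. The product holds a ring of five atoms, with C8 bearing the carbonyl group and C9 the difluoromethyl group.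

A sceptic who hears "the barrier" of this step asks what exactly is being quoted. Which kind of energy stands behind the number? Which terms are in it, and which reference state? How far apart do the candidates lie? Each question needs its own number. The level is ωB97M-V/def2-TZVP//B3LYP-D3(BJ)/def2-SVP in the gas phase, the energies are given in electronic energy and a barrier is counted from the separated molecules, unless something else is named.

Start with the bare electronic energy: what does the saddle point cost before any vibration is counted? The calculation finds a barrier that comes to 7.9 kcal/mol above the separated molecules, in electronic energy at ωB97M-V/def2-TZVP//B3LYP-D3(BJ)/def2-SVP in the gas phase.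

Does zero-point vibration alter that? With it included, the step has a barrier that comes to 8.9 kcal/mol above the separated molecules, in electronic energy with zero-point energy at ωB97M-V/def2-TZVP//B3LYP-D3(BJ)/def2-SVP in the gas phase. Taken as a shift, at B3LYP-D3(BJ)/def2-SVP in the gas phase, electronic energy with zero-point energy in place of electronic energy moves the barrier, counted from the separated molecules, by 1.0 kcal/mol: the two values count as about the same.

What of enthalpy? Here the step shows a barrier that comes to 8.4 kcal/mol above the separated molecules, in enthalpy at ωB97M-V/def2-TZVP//B3LYP-D3(BJ)/def2-SVP in the gas phase. Again as a shift, at B3LYP-D3(BJ)/def2-SVP in the gas phase, enthalpy in place of electronic energy moves the barrier, counted from the separated molecules, by 0.5 kcal/mol: the two values count as about the same.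

The next term has to be specified further before it means anything. The first candidate is a barrier that comes to 21.7 kcal/mol above the separated molecules, in free energy (harmonic, 1 atm) at ωB97M-V/def2-TZVP//B3LYP-D3(BJ)/def2-SVP in the gas phase. At B3LYP-D3(BJ)/def2-SVP in the gas phase, free energy (harmonic, 1 atm) in place of electronic energy raises the barrier, counted from the separated molecules, by 13.8 kcal/mol.

What changes when the low modes are treated differently? That treatment brings a barrier that comes to 22.3 kcal/mol above the separated molecules, in free energy (low modes after Grimme, 1 atm) at ωB97M-V/def2-TZVP//B3LYP-D3(BJ)/def2-SVP in the gas phase. At B3LYP-D3(BJ)/def2-SVP in the gas phase, free energy (low modes after Grimme, 1 atm) in place of electronic energy raises the barrier, counted from the separated molecules, by 14.4 kcal/mol.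

Which reference does a quoted free energy use? The standard state of a free energy for dissolved species is the agreed reference concentration, unit molarity, at which every species is taken to stand. On that footing the harmonic treatment gives a barrier that comes to 19.8 kcal/mol above the separated molecules, in free energy (harmonic, 1 M) at ωB97M-V/def2-TZVP//B3LYP-D3(BJ)/def2-SVP in the gas phase. At B3LYP-D3(BJ)/def2-SVP in the gas phase, free energy (harmonic, 1 M) in place of electronic energy raises the barrier, counted from the separated molecules, by 11.9 kcal/mol. The low-mode treatment on the same footing gives a barrier that comes to 20.4 kcal/mol above the separated molecules, in free energy (low modes after Grimme, 1 M) at ωB97M-V/def2-TZVP//B3LYP-D3(BJ)/def2-SVP in the gas phase. At B3LYP-D3(BJ)/def2-SVP in the gas phase, free energy (low modes after Grimme, 1 M) in place of electronic energy raises the barrier, counted from the separated molecules, by 12.5 kcal/mol.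

Where does the step lead? The path ends with a reaction energy that comes to -43.3 kcal/mol between the minima at the two ends of the path, in electronic energy at B3LYP-D3(BJ)/def2-SVP in the gas phase. The same path has a reaction energy that comes to -47.8 kcal/mol between the minima at the two ends of the path, in electronic energy at ωB97M-V/def2-TZVP//B3LYP-D3(BJ)/def2-SVP in the gas phase.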